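What are the ways `C=CC(=C)C` and `O=CC1CC1` can join into a ring, and how high is the barrier on each?

All four paths share their starting molecules and the same kind of change. The diene `C[C:2]([CH:8]=[CH2:3])=[CH2:1]` offers its two chain ends, C1 and C3. C1 is attached to C2, the carbon with the methyl group, and C3 is attached to C8. The aldehyde `C1CC1[CH:6]=[O:7]` offers C6 and O7, and its cyclopropyl group stays on C6. In every path two new bonds form and the reacting atoms form a ring of six atoms. C2-C8 rises to a double bond, while C1-C2, C8-C3 and C6-O7 each drop to a single bond.

The fork lies in which atom meets which. In the meta paths, C1-C6 forms and C3-O7 forms, giving `C[C:2]1=[CH:8][CH2:3][O:7][C@H:6](C2CC2)[CH2:1]1` under both names. In the para paths, C3-C6 forms and C1-O7 forms, giving `CC1=CC[C@H](C2CC2)OC1` on the endo path and `CC1=CC[C@@H](C2CC2)OC1` on the exo path. These two drawings are mirror images, but the hand drawn is arbitrary, as each path gives both enantiomers. Each pairing goes by two names, endo and exo, and that makes four paths: endo meta, endo para, exo meta and exo para.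

Three questions stand open. How long are the new bonds at each transition state? How high is each barrier? Which pairing and which name go with the lowest barrier?

Begin with the geometry, and keep one note in mind for what comes: charges are IAO charges and bond orders are Wiberg bond orders in the IAO basis, at B3LYP-D3(BJ)/def2-SVP. The optimised structures give the new bonds directly. One has 2.04 Å for C1-C6 and 2.04 Å for C3-O7 at the transition state of the endo meta path. Another shows 2.05 Å for C3-C6 and 2.02 Å for C1-O7 at the transition state of the endo para path. A third has 2.06 Å for C1-C6 and 2.04 Å for C3-O7 at the transition state of the exo meta path. The fourth shows 2.09 Å for C3-C6 and 2.00 Å for C1-O7 at the transition state of the exo para path. Where do these structures stand along each path? The transition state is central in all four paths.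

Now the heights. What follows is electronic energy at ωB97M-V/def2-TZVP on geometries from B3LYP-D3(BJ)/def2-SVP in the gas phase wherever nothing else is named, with each barrier counted from the separated molecules. Taking the paths in the same order, the calculation comes to a barrier of 27.9 kcal/mol in electronic energy above the separated molecules at ωB97M-V/def2-TZVP//B3LYP-D3(BJ)/def2-SVP in the gas phase on the endo meta path. Next stands a barrier of 30.6 kcal/mol in electronic energy above the separated molecules at ωB97M-V/def2-TZVP//B3LYP-D3(BJ)/def2-SVP in the gas phase on the endo para path. The third path has a barrier of 29.5 kcal/mol in electronic energy above the separated molecules at ωB97M-V/def2-TZVP//B3LYP-D3(BJ)/def2-SVP in the gas phase on the exo meta path. The fourth shows a barrier of 31.6 kcal/mol in electronic energy above the separated molecules at ωB97M-V/def2-TZVP//B3LYP-D3(BJ)/def2-SVP in the gas phase on the exo para path.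

Now the verdict. Among the two meta closures, the endo meta path is favoured over the exo meta path, of the paths computed. Between those two, going from the endo meta path to the exo meta path raises the barrier in electronic energy above the separated molecules at ωB97M-V/def2-TZVP//B3LYP-D3(BJ)/def2-SVP in the gas phase by 1.6 kcal/mol, from 27.9 kcal/mol to 29.5 kcal/mol. Across all four, the lowest barrier in electronic energy above the separated molecules at ωB97M-V/def2-TZVP//B3LYP-D3(BJ)/def2-SVP in the gas phase in the series is 27.9 kcal/mol, on the endo meta path. The series spans a range of 3.7 kcal/mol between the lowest and the highest value of the barrier in electronic energy above the separated molecules at ωB97M-V/def2-TZVP//B3LYP-D3(BJ)/def2-SVP in the gas phase in the series. With the endo name kept and the partners of C6 and O7 exchanged, going from the endo meta path to the endo para path raises the barrier in electronic energy above the separated molecules at ωB97M-V/def2-TZVP//B3LYP-D3(BJ)/def2-SVP in the gas phase by 2.7 kcal/mol, from 27.9 kcal/mol to 30.6 kcal/mol. For the two remaining names, the barrier in electronic energy above the separated molecules at ωB97M-V/def2-TZVP//B3LYP-D3(BJ)/def2-SVP in the gas phase on the endo para path, 30.6 kcal/mol, is higher than that on the exo meta path, 29.5 kcal/mol.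

For the two meta paths, a second pair of figures stands beside these. One shows a barrier of 23.2 kcal/mol in electronic energy above the separated molecules at B3LYP-D3(BJ)/def2-SVP in the gas phase on the endo meta path. The other has a barrier of 24.8 kcal/mol in electronic energy above the separated molecules at B3LYP-D3(BJ)/def2-SVP in the gas phase on the exo meta path.

What do the charges on the reacting atoms look like? Take the two endo structures side by side. One carries -0.30 e on C1 at the transition state of the endo meta path and -0.13 e on C3. Its aldehyde atoms have 0.18 e on C6 and -0.45 e on O7. The other carries -0.29 e on C3 at the transition state of the endo para path and -0.13 e on C1. Its aldehyde atoms have 0.17 e on C6 and -0.44 e on O7.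

And what of the products at the end of each path? Here the calculation lists them in rising order of the reaction energy in electronic energy between the separate, relaxed molecules of the two sides at ωB97M-V/def2-TZVP//B3LYP-D3(BJ)/def2-SVP in the gas phase: the endo meta path, -24.8 kcal/mol, and the exo meta path, -24.8 kcal/mol, and the endo para path, -24.7 kcal/mol, and the exo para path, -24.7 kcal/mol, about the same.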